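Drawn as `COC(=O)Cc1cccc[n:5]1.[CH2:6]1[O:9][O:8]1>>COC(=O)Cc1cccc[n+:5]1[O-:9].[CH2:6]=[O:8]`, the step has two reacting molecules. The left-hand one is a pyridine with a single side chain: the ring carbon beside N5 bears a methylene group, and that methylene group carries a methyl ester group. The second molecule is a three-membered ring. Its members are C6, a methylene carbon, and the two oxygens O8 and O9, which are bonded to each other.

The step drawn here, read from left to right, is an oxidation of a pyridine at nitrogen to its N-oxide by a dioxirane.

What stands on the right-hand side? The pyridine appears as its N-oxide, with a formal plus charge on N5 and a formal minus charge on O9. The second product is formaldehyde, built from C6, its two hydrogens and O8.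

Which bonds are new, and which are gone? One bond is new: N5-O9 forms. Two are gone: O9-O8 breaks and O9-C6 breaks, and the three-membered ring is gone with them. O9 passes from its ring partners to N5. O8-C6 rises to a double bond.

What surrounds the reacting atoms on the product side? N5 has three neighbours, two ring carbons and O9. O9 has N5 as its one neighbour, and O8 has C6 as its one neighbour.

Each reaction energy is taken between the separate, relaxed molecules of the two sides; the geometries come from B3LYP-D3(BJ)/def2-SVP and stay the same at both levels; the comparison is of electronic energies in the gas phase.

This step's reaction energy is -35.6 kcal/mol at B3LYP/def2-SVP and -37.2 kcal/mol at B3LYP-D3(BJ)/def2-SVP: a shift of -1.6 kcal/mol.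

In this class, with 36 steps counted, shifts run from -1.3 kcal/mol to -0.3 kcal/mol in eight cases of ten, with a median of -0.7 kcal/mol; this step, one of those counted, lies under that span.

For a further step in this class, take 0.7 kcal/mol off its reaction energy at B3LYP/def2-SVP to estimate the one at B3LYP-D3(BJ)/def2-SVP; 0.6 kcal/mol is the margin, as far as that span reaches from the median; such a margin covers the move from one level to the other and says nothing of the error left at the second; a margin of more than half the median (0.6 kcal/mol on 0.7 kcal/mol) leaves the sign of the shift settled in eight cases of ten and its size open between -1.3 kcal/mol and -0.3 kcal/mol: what carries over is which way, not how far.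

This step by the rule: -35.6 kcal/mol less 0.7 kcal/mol comes to -36.3 kcal/mol; the calculation at B3LYP-D3(BJ)/def2-SVP has -37.2 kcal/mol; the difference, 0.9 kcal/mol, is outside the margin; the rule aside, 1.6 kcal/mol separates the value at B3LYP/def2-SVP from the value at B3LYP-D3(BJ)/def2-SVP. B3LYP-D3(BJ)/def2-SVP puts this step's reaction energy too low: on the same geometries ωB97M-V/def2-TZVP gives -30.2 kcal/mol.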